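Which bonds, named by their labelled atoms, have to be made and broken in `CC(C)O[C:7](=[O:3])[CH:1]=[C:9]=[O:4].Cl[C:5]#[CH:10]>>CC(C)O[c:7]1[o:3][c:5](Cl)[cH:10][c:9](=[O:4])[cH:1]1`?

The step drawn here, read from left to right, is a [4+2] cycloaddition of an alpha-oxoketene with an alkyne to a 4H-pyran-4-one.

Two bonds have to be made, O3-C5 and C9-C10, and no connection between atoms is broken outright. The remaining changes are changes of bond order: O3-C7 drops to a single bond, C1-C9 drops to a single bond, C7-C1 rises to a double bond, and the triple bond C5-C10 becomes a double bond. The left-hand reactant is the isopropyl ester of a ketene. Its C7 bears the isopropoxy group and the carbonyl oxygen O3, and it is joined to C1, which carries one hydrogen. C1 is double-bonded to C9, the central ketene carbon, which bears O4. The right-hand reactant is chloroacetylene, with chlorine on C5 and hydrogen on C10. The product is one neutral molecule, built on a six-membered ring with a single ring oxygen. O3 is that ring oxygen, flanked by the isopropoxy-bearing C7 and the chlorine-bearing C5. C9 is the ring carbonyl carbon, bound to C10 and C1.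

A reaction energy is the difference between the separate, relaxed molecules of the two sides; electronic energies in the gas phase are used throughout; both levels are run on one set of geometries, from B3LYP-D3(BJ)/def2-SVP. This step's reaction energy is -52.9 kcal/mol at B3LYP-D3(BJ)/def2-SVP and -46.5 kcal/mol at B3LYP-D3(BJ)/def2-TZVP; that is a shift of +6.4 kcal/mol. Within the class, over 277 counted steps, the shift has a median of +7.7 kcal/mol, eight of ten from +7.0 kcal/mol to +8.8 kcal/mol; among those counted, this step lies under that span. For a further step of this class, the estimate of the reaction energy at B3LYP-D3(BJ)/def2-TZVP is the value at B3LYP-D3(BJ)/def2-SVP plus 7.7 kcal/mol, allowing 1.1 kcal/mol (how far that span reaches from its median); the margin is on the shift between the two levels alone, not on how accurate either level is. This step by the rule: -52.9 kcal/mol plus 7.7 kcal/mol comes to -45.2 kcal/mol; at B3LYP-D3(BJ)/def2-TZVP the calculation gives -46.5 kcal/mol, a gap of 1.3 kcal/mol, outside the margin.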